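Bonds to settle in `[H]/N=[CH:6]\[CH:1](O)[CH2:4][C:2](=O)O>>O[CH:1]=[CH2:4].[H]/N=[CH:6]\[C:2](=O)O`: C2-C6 forms, C1-C6 breaks, C4-C2 breaks, and C1-C4 rises to a double bond. That makes one bond made and two broken, all between carbons.

Reading the reactant slowly, `[H]/N=[CH:6]\[CH:1](O)[CH2:4][C:2](=O)O` is a chain of four carbons in the order C6, C1, C4, C2. C6 is the imine carbon, double-bonded to a nitrogen that carries its own hydrogen. C1 bears the hydroxyl group. C4 is a methylene. C2 is the carboxyl carbon. C6 and C2 stand at the two ends of that chain, so the new bond joins the ends, and the middle pair, C1 and C4, leaves as a unit. That unit is the enol `[CH2:4]=[CH:1]O`, with the hydroxyl group still on C1. The other product, `[H]/N=C\C(=O)O`, has the imine carbon joined straight to the carboxyl carbon. The imine unit, the hydroxyl group and the carboxyl group all come through as drawn, so the whole change is a reshuffling among four carbons. In the calculation the reacting atoms form a ring of four atoms at the transition state.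

Open points for later me. Where on the path does the transition state lie? Do the bonds change together or one after the other? How high is the barrier, and where does the step end up in energy?

Convention for everything below: unless something else is named, an energy here is an electronic energy at B3LYP-D3(BJ)/def2-SVP in the gas phase, and a barrier is counted from the minimum at the reactant end of the path. Also, the bond orders are of Wiberg's kind, in the IAO basis.

Walking from the reactant end, the three bonds to keep an eye on are C2-C6, C1-C6 and C4-C2. Look at those three at a point on the climb: 24% into the stretch of the path in which the bonds change, the electronic energy at B3LYP-D3(BJ)/def2-SVP in the gas phase stands at 57.0 kcal/mol above the minimum at the reactant end of the path; C2-C6 is 2.42 Å long (bond order 0.06), C1-C6 is 2.21 Å long (0.60), C4-C2 is 1.50 Å long (0.96).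

Now the saddle point. Where does it sit? The transition state lies at 50% of the stretch of the path in which the bonds change, and judged by how far the bond changes have come, the transition state is central. And how high is it? The calculation places it at a barrier of 83.8 kcal/mol in electronic energy above the minimum at the reactant end of the path at B3LYP-D3(BJ)/def2-SVP in the gas phase. Beside that stands a barrier of 89.2 kcal/mol in electronic energy above the minimum at the reactant end of the path at ωB97M-V/def2-TZVP//B3LYP-D3(BJ)/def2-SVP in the gas phase.

On to the sequence, taking the bonds one at a time. Bond by bond, C2-C6 is half changed at 49% of the stretch of the path in which the bonds change, C1-C6 is half changed at 33% of that stretch, and C4-C2 is half changed at 79% of that stretch. The bond to set beside the other two is C4-C2. Along the path C2-C6 changes before C4-C2, and along the path C1-C6 changes before C4-C2. And at the saddle point itself? At the transition state, C4-C2 is less advanced than C2-C6, and C1-C6 is further along than C4-C2 at the transition state. How many stages does the path have? The path runs in one stage.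

One more stop, beyond the saddle point. The bond to watch there is C4-C2, the one that still joins the two fragments. Same three bonds, then: 97% into the stretch of the path in which the bonds change, the electronic energy at B3LYP-D3(BJ)/def2-SVP in the gas phase stands at 44.9 kcal/mol above the minimum at the reactant end of the path; C2-C6 is 1.51 Å long (bond order 0.95), C1-C6 is 2.82 Å long (0.01), C4-C2 is 2.23 Å long (0.16).

At 97% of that stretch the path is not yet at its end: the energy there lies 28.0 kcal/mol above the minimum at the product end of the path. The step as a whole has a reaction energy in electronic energy between the minima at the two ends of the path at B3LYP-D3(BJ)/def2-SVP in the gas phase that comes to 16.9 kcal/mol.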